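What has to be known first is what is drawn: `C[C:5](=[O:3])[CH:7]=[C:6]=[O:10].COC[C:9]#[CH:2]>>COC[c:9]1[c:6](=[O:10])[cH:7][c:5](C)[o:3][cH:2]1`. At first sight the forecaster reasoned that the ketene carbon C6 would be the electrophilic end of the chain running from O3 through C5 and C7.

The step drawn here, read from left to right, is a [4+2] cycloaddition of an alpha-oxoketene with an alkyne to a 4H-pyran-4-one. Partner A is `C[C:5](=[O:3])[CH:7]=[C:6]=[O:10]`, which bears O3, C5, C6, C7 and O10, and partner B is `[CH:2]#[C:9]COC`, which bears C2 and C9. The product as drawn holds a six-membered ring. The methyl group stands on C5, the methoxymethyl group stands on C9, and O10 stays on C6 as the oxygen of the ring ketone. The bonds that form are C6-C9 and O3-C2.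

What should these two new bonds look like at the saddle point? The forecaster pictured the ketene as almost under nucleophilic attack at C6. It reasoned that the closure at O3 would trail behind, so that C6-C9 would be short at the saddle point while O3-C2 would still be long.

How high should the climb be? The forecaster thought an alkyne stiffer and less polarizable than an alkene. It also judged that the methoxymethyl group would give little electronic push. The forecaster inferred its barrier from these two points.

Where along the path should the saddle point sit? The forecaster reasoned that a strongly exothermic step with bond formation only partly developed should have an early saddle point.

Each of these questions needs its own number, and the geometry comes first. Is there a true saddle point to speak of? The calculation locates one with a single imaginary frequency of 368i cm-1. What scale do the new bonds have once the ring is finished? The product has C6-C9 at 1.48 Å at the product end of the path and O3-C2 at 1.35 Å.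

Now the carbon-carbon contact at the saddle point. The optimised geometry has C6-C9 at 2.17 Å at the transition state. The forecast of 2.10 Å for C6-C9 is 0.07 Å shorter than the calculated value and counts as a hit.

What of the oxygen end of the ring? The computed structure places O3-C2 at 2.21 Å. The forecast of 2.55 Å for O3-C2 is 0.34 Å longer than the calculated value.

A distance alone leaves open how far the bonding has come, and that calls for a second measure. For that question, by bond order is meant the Wiberg bond order in the IAO basis, by charge the IAO charge, at B3LYP-D3(BJ)/def2-SVP. The two new bonds show C6-C9 with a bond order of 0.29 at the transition state and O3-C2 with a bond order of 0.18. Along the chain of partner A the same structure has O3-C5 with a bond order of 1.64, C5-C7 with a bond order of 1.19 and C7-C6 with a bond order of 1.48.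

How does that compare with the whole distance to be covered? C6-C9 has covered 27% of the way to its product bond order, and O3-C2 has covered 15% of the way to its product bond order. On average the two forming bonds stand at 21% of their change in bond order. The calculation assigns the structure a synchronicity of 0.71 at the transition state. As to the position on the path, the blind forecast that the transition state would be early holds: the transition state is early.

Energies need a convention before they mean anything, and here the level is ωB97M-V/def2-TZVP//B3LYP-D3(BJ)/def2-SVP in the gas phase and the energies are given in electronic energy, unless something else is named; a barrier is counted from the separated molecules. What separates the two ends of the step? The overall change comes to a reaction energy of -59.8 kcal/mol in electronic energy between the separate, relaxed molecules of the two sides at ωB97M-V/def2-TZVP//B3LYP-D3(BJ)/def2-SVP in the gas phase.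

What do the frontier orbitals of the two partners offer each other? The gap from the HOMO of partner A to the LUMO of partner B at B3LYP-D3(BJ)/def2-SVP, 7.6 eV, is larger than the gap from the HOMO of partner B to the LUMO of partner A at B3LYP-D3(BJ)/def2-SVP, 5.7 eV. In the charge count, partner A has taken up 0.12 e of charge at the transition state, and partner B has given up 0.12 e of charge at the transition state.

What does it cost to bring the partners into the shape of the transition state? The electronic distortion energy of partner A at B3LYP-D3(BJ)/def2-SVP in the gas phase, 16.5 kcal/mol, is larger than that of partner B, 9.9 kcal/mol. The 16.5 kcal/mol of electronic energy to distort partner A, the 9.9 kcal/mol of electronic energy to distort partner B and the electronic interaction energy of -12.3 kcal/mol between them add up to the barrier of 14.1 kcal/mol in electronic energy above the separated molecules at B3LYP-D3(BJ)/def2-SVP in the gas phase.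

Does a surrounding medium matter for the climb? Two continuum models offer a check. Going from the gas phase to the SMD (solvation model based on density) continuum model of toluene at B3LYP-D3(BJ)/def2-SVP, in electronic energy, raises the barrier, counted from the separated molecules, by 1.8 kcal/mol. Going from the gas phase to the SMD (solvation model based on density) continuum model of acetonitrile at B3LYP-D3(BJ)/def2-SVP, in electronic energy, raises the barrier, counted from the separated molecules, by 3.1 kcal/mol.

One question remains open, the height of the barrier itself, and a sceptic will want it from more than one functional. Keeping the structures of the saddle point and of the minima on both sides as B3LYP-D3(BJ)/def2-SVP gave them, the barrier in electronic energy above the separated molecules in the gas phase is 14.1 kcal/mol at B3LYP-D3(BJ)/def2-SVP, 18.3 kcal/mol at B3LYP-D3(BJ)/def2-TZVP, 23.8 kcal/mol at M06-2X/def2-TZVP, 17.6 kcal/mol at PBE0-D3(BJ)/def2-TZVP and 22.8 kcal/mol at ωB97M-V/def2-TZVP. The blind forecast of 24.0 kcal/mol for the barrier in electronic energy above the separated molecules at ωB97M-V/def2-TZVP//B3LYP-D3(BJ)/def2-SVP in the gas phase lies 1.2 kcal/mol over the calculated value and counts as a hit.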